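Four bonds are drawn as changing in `Fc1ccc([NH2+:8][BH3-:1])cc1.C[CH:7]=[O:3]>>Fc1ccc([NH:8][BH2:1])cc1.C[CH2:7][OH:3]`: H8-O3 and H1-C7 form, while H8-N8 and B1-H1 break. As drawn, from left to right, this step is a transfer of two hydrogens from an amine borane to a carbonyl group. The amine borane `[BH3-:1][NH2+:8]c1ccc(F)cc1` has a boron, B1, that carries three hydrogens, H1 among them, and a nitrogen, N8, that carries two hydrogens, H8 among them, along with a benzene ring. The formal charges are minus on B1 and plus on N8. The ring bears a fluorine para to N8. The carbonyl partner is acetaldehyde, `C[CH:7]=[O:3]`, in which C7 carries a methyl group and one hydrogen and is doubly bonded to O3. H1 passes from B1 to C7, and H8 passes from N8 to O3. The two hydrogens start on the neighbouring atoms B1 and N8 and end on the neighbouring atoms C7 and O3. C7-O3 drops to a single bond. The products are ethanol, `C[CH2:7][OH:3]`, with two hydrogens on C7 and the former H8 on O3, and `[BH2:1][NH:8]c1ccc(F)cc1`, in which B1 carries two hydrogens, N8 carries one, and both atoms are formally neutral. Barriers are told in electronic energy, at B3LYP-D3(BJ)/def2-SVP; the zero of every barrier is the separated molecules; a solvent model enters by single points alone, on the geometries optimised in the gas phase. This step's barrier is 6.8 kcal/mol in a conductor-like polarizable continuum model of acetonitrile and 8.1 kcal/mol in the SMD (solvation model based on density) continuum model of acetonitrile: a change of +1.3 kcal/mol. Among the steps counted for the class, 292 in all, the barrier shifts by a median of +1.4 kcal/mol, in eight of ten steps by +1.1 kcal/mol to +1.6 kcal/mol; this step belongs to those counted and lies within that span. As for a further step of this class, the barrier in the SMD model of acetonitrile is estimated as the one in the conductor-like model of acetonitrile plus 1.4 kcal/mol; the margin that goes with the estimate is 0.3 kcal/mol, the farthest that the span runs from its median; that margin is on the change of model alone. Taking this step as the case, 6.8 kcal/mol plus 1.4 kcal/mol is 8.2 kcal/mol; the barrier computed in the SMD model of acetonitrile is 8.1 kcal/mol, so that 0.1 kcal/mol lies between the two, inside the margin; had nothing been added, 1.3 kcal/mol would lie between the two. On the same geometries the more reliable ωB97M-V/def2-TZVP puts this step's gas-phase barrier 7.4 kcal/mol higher than B3LYP-D3(BJ)/def2-SVP does.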